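Notes to self on `C[Si](C)(C)C/[CH:8]=[CH:1]\[O:2][CH2:6][CH:7]=[CH2:9]>>C[Si](C)(C)C[C@@H:8]([CH2:9][CH:7]=[CH2:6])[CH:1]=[O:2]`. Start with what hangs on the reacting atoms. C8 carries a methylene group that leads to a trimethylsilyl group, and it sits cis to O2 across the C8-C1 double bond. C1 is bonded to O2, and O2 to the methylene C6. The allyl part C6, C7, C9 bears only hydrogens. Going to the aldehyde `[CH2:6]=[CH:7][CH2:9][C@@H:8]([CH:1]=[O:2])C[Si](C)(C)C`, C8-C9 forms and O2-C6 breaks. C1-O2 rises to a double bond and so does C6-C7. C8-C1 drops to a single bond, and so does C7-C9. At the transition state the reacting atoms form a ring of six atoms in a boat shape.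

What would one expect with no computer at hand? The forecaster reasoned that no charge worth naming should build up, so that ring geometry and substitution would decide the height of the barrier. It thought the group on C8 would cost something in the compact ring, and it expected the silicon to pay part of that back by stabilising developing positive character. The forecaster judged the boat to be the costlier shape, and it expected the barrier to lie above that of a chair path. For the reaction energy, the forecaster argued that the new carbonyl and the new carbon-carbon single bond should outweigh what the enol ether gives up.

Convention for these notes: unless something else is named, an energy here is an electronic energy at ωB97M-V/def2-TZVP on geometries from B3LYP-D3(BJ)/def2-SVP in the gas phase, and a barrier is counted from the reactant at its lowest located minimum. For this saddle point the calculation gives a barrier of 36.8 kcal/mol in electronic energy above the reactant at its lowest located minimum at ωB97M-V/def2-TZVP//B3LYP-D3(BJ)/def2-SVP in the gas phase. The blind forecast of 35.0 kcal/mol for the barrier in electronic energy above the reactant at its lowest located minimum at ωB97M-V/def2-TZVP//B3LYP-D3(BJ)/def2-SVP in the gas phase came out 1.8 kcal/mol too low, which counts as a hit. On the energy balance of the two sides, the blind forecast of -18.0 kcal/mol for the reaction energy in electronic energy between the separate, relaxed molecules of the two sides at ωB97M-V/def2-TZVP//B3LYP-D3(BJ)/def2-SVP in the gas phase came out 1.9 kcal/mol too low, which counts as a hit.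

Now the kinds of energy, one after another. Zero-point energy comes in as a barrier of 35.3 kcal/mol in electronic energy with zero-point energy above the reactant at its lowest located minimum at ωB97M-V/def2-TZVP//B3LYP-D3(BJ)/def2-SVP in the gas phase. The next kind is a barrier of 34.9 kcal/mol in enthalpy above the reactant at its lowest located minimum at ωB97M-V/def2-TZVP//B3LYP-D3(BJ)/def2-SVP in the gas phase. Then comes a barrier of 36.7 kcal/mol in free energy (harmonic, 1 atm) above the reactant at its lowest located minimum at ωB97M-V/def2-TZVP//B3LYP-D3(BJ)/def2-SVP in the gas phase. The treatment of low modes after Grimme places each vibration's entropy between that of a harmonic oscillator and that of a free rotor, closer to the rotor the softer the vibration is, while zero-point energy and enthalpy stay harmonic. With it I note a barrier of 36.1 kcal/mol in free energy (low modes after Grimme, 1 atm) above the reactant at its lowest located minimum at ωB97M-V/def2-TZVP//B3LYP-D3(BJ)/def2-SVP in the gas phase. With the other standard state the entry is a barrier of 36.1 kcal/mol in free energy (low modes after Grimme, 1 M) above the reactant at its lowest located minimum at ωB97M-V/def2-TZVP//B3LYP-D3(BJ)/def2-SVP in the gas phase.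

Finally the level of theory: keeping the structures of the saddle point and of the minima on both sides as B3LYP-D3(BJ)/def2-SVP gave them, the barrier in electronic energy above the reactant at its lowest located minimum in the gas phase is 29.8 kcal/mol at B3LYP-D3(BJ)/def2-SVP, 27.8 kcal/mol at B3LYP-D3(BJ)/6-31G(d), 28.1 kcal/mol at B3LYP-D3(BJ)/def2-TZVP, 37.2 kcal/mol at M06-2X/6-31G(d) and 36.8 kcal/mol at ωB97M-V/def2-TZVP. Among the shifts, set against B3LYP-D3(BJ)/def2-SVP, M06-2X/6-31G(d)//B3LYP-D3(BJ)/def2-SVP raises the barrier, counted from the reactant at its lowest located minimum, by 7.4 kcal/mol, both in electronic energy in the gas phase.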